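In `N[N:5]1[CH:7]=[N:9]C[CH2:1]1>>N/[N:5]=[CH:7]/[N:9]1C[CH2:1]1`, the bond C1-N9 has to be made and the bond C1-N5 has to be broken. A carbon-nitrogen bond forms, a carbon-nitrogen bond breaks, a carbon-nitrogen single bond becomes a double bond and a carbon-nitrogen double bond becomes a single bond: this step and the other members of its class, steps that start from one molecule, taken from two public data sets and computed anew, share this pattern of bonds. Membership goes by the changing bonds and by which of them share an atom, not by what else the molecule bears; the largest member has 9 non-hydrogen atoms. The reactant is a five-membered ring of N5, C7, N9, an unlabelled methylene carbon and C1. N5 is joined by single bonds to C7 and to C1, and it carries an amino group outside the ring, which gives a nitrogen-nitrogen single bond. C7 bears one hydrogen and a double bond to N9. N9 has two neighbours, C7 and the unlabelled methylene carbon, and bears no hydrogen. C1 is a methylene carbon bonded to that unlabelled carbon and to N5. At the saddle point, C1, N5, C7 and N9 form a ring of four atoms. In the product, the new bond C1-N9 closes a three-membered ring of N9, C1 and the unlabelled carbon, an aziridine. N5-C7 rises to a double bond and C7-N9 drops to a single bond. N9 now bears three single bonds, and N5 bears only the amino group and the double bond to C7. The geometries come from B3LYP-D3(BJ)/def2-SVP; the barriers, electronic energies in the gas phase, count from the minimum at the reactant end of the path. The barrier of this step: 76.4 kcal/mol at M06-2X/def2-TZVP; 75.8 kcal/mol at ωB97M-V/def2-TZVP; the move, -0.6 kcal/mol. In its class, 83 steps computed alike, the same change comes to -1.7 kcal/mol in the median and to between -2.7 kcal/mol and -1.2 kcal/mol in eight of ten: this step lies over the upper end of that span. For a next step of this class computed alike, add the class's median to its barrier at M06-2X/def2-TZVP and allow 1.0 kcal/mol either way for the barrier at ωB97M-V/def2-TZVP: in the class itself that held for eight of ten or more of the steps. This step's own barriers, 76.4 kcal/mol at M06-2X/def2-TZVP and 75.8 kcal/mol at ωB97M-V/def2-TZVP, differ by 0.6 kcal/mol; with the median added the sum reads 74.7 kcal/mol and misses by 1.1 kcal/mol: outside the allowance; for this one step adding the median widens the miss. The 83 steps counted include this step.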